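`CCC(=O)C1CC[C:6](=[O+:9][O-:2])[CH2:7]C1`

Where between C7 and O2 does H7 stand at the saddle point of this step? The step as drawn is `CCC(=O)C1CC[C:6](=[O+:9][O-:2])[CH2:7]C1>>CCC(=O)[C@H]1CC[C:6]([O:9][OH:2])=[CH:7]C1`. As drawn, from left to right, this step is a 1,4-shift of a hydrogen from the syn alkyl group of a carbonyl oxide to its end oxygen. The reactant is built on a six-membered carbon ring. One ring carbon carries a chain of two oxygens, and the ring carbon opposite it carries a ketone side chain. C6 is the ring atom that holds O9, and O9 in turn holds the end oxygen O2. C7 is a ring methylene bonded directly to C6, and it holds H7. At the hydrogen, H7-O2 forms and H7-C7 breaks. In the drawing, C7-C6 also rises to a double bond, and C6-O9 drops to a single bond. The ketone carbonyl is drawn alike on both sides.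

How long are the two bonds to H7 at the saddle point, and how far has each come? The ends of the path give the reference, with H7-C7 at 1.11 Å at the reactant end of the path and H7-O2 at 0.97 Å at the product end of the path. The optimised saddle point has 1.40 Å for H7-O2 and 1.33 Å for H7-C7 at the transition state. For the progress of these bonds, charges are IAO charges and bond orders are Wiberg bond orders in the IAO basis, at B3LYP-D3(BJ)/def2-SVP. By that measure, H7-O2 has covered 40% of the way to its product bond order at the transition state, and H7-C7 has covered 43% of the way to its product bond order. At the transition state, H7-C7 and H7-O2 are about equally far along. The two bonds of the heavy-atom frame stand at a bond order of 1.31 for C7-C6 at the transition state and a bond order of 1.32 for C6-O9. On average the two forming and breaking bonds stand at 42% of their change in bond order, and the saddle point is central. The path runs in one stage.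

Which of the two bonds carries the motion across the saddle point? The calculation finds a single imaginary frequency of 1515i cm-1, and H7-O2 makes up 63% of the stretching of the two forming and breaking bonds in the imaginary mode, while H7-C7 makes up 37% of the stretching of the two forming and breaking bonds in the imaginary mode.

What becomes of the charge on the moving atom and on its two partners? The calculation starts from H7 with a charge of 0.15 e at the reactant end of the path and arrives at H7 with a charge of 0.24 e at the transition state. The end oxygen goes from O2 with a charge of -0.46 e at the reactant end of the path to O2 with a charge of -0.41 e at the transition state. The ring carbon goes from C7 with a charge of -0.28 e at the reactant end of the path to C7 with a charge of -0.34 e at the transition state.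

How high is the climb, and where does the step end? For the energies, unless something else is named, barriers are counted from the reactant at its lowest located minimum and given in electronic energy, in the gas phase, at ωB97M-V/def2-TZVP//B3LYP-D3(BJ)/def2-SVP. The calculation gives a 14.4 kcal/mol barrier at ωB97M-V/def2-TZVP//B3LYP-D3(BJ)/def2-SVP in the gas phase, in electronic energy, above the reactant at its lowest located minimum. The end point of the step comes out with a reaction energy of -21.4 kcal/mol at ωB97M-V/def2-TZVP//B3LYP-D3(BJ)/def2-SVP in the gas phase, in electronic energy, between the reactant and the product, each at its lowest located minimum.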